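Which groups sit on the reacting atoms here? You can read them straight off the drawing: `C/[N:9]=[N+:3](\C)[N-:6]C(=O)C(F)(F)F.CCOC(=O)[C:7]#[CH:5]>>CCOC(=O)[C:7]1=[CH:5][N:9](C)[N:3](C)[N:6]1C(=O)C(F)(F)F`. The step drawn here, read from left to right, is a 1,3-dipolar cycloaddition of an azimine to an alkyne. Take the azimine on the left. Its chain has three nitrogens: N9, N3 and N6. N9 carries a methyl group and is double-bonded to N3. N3, the middle atom, carries a second methyl group and a formal positive charge. N6 carries the formal negative charge and a trifluoroacetyl group. And the alkyne? C5 bears a hydrogen, and C7 bears an ethyl ester group, attached through the ester's carbonyl carbon. What stands on the right? You see one molecule, with a ring of five atoms: C7, C5, N9, N3 and N6. Which bonds are new? N9-C5 forms, joining the methyl-bearing end of the chain to the hydrogen-bearing carbon. N6-C7 forms, joining the trifluoroacetyl-bearing end to the carbon with the ester group. Which bonds are gone? As drawn, no pair of these atoms comes apart. N9-N3 drops to a single bond. C5-C7, a triple bond on the left, is a double bond in the ring. And what of the two formal charges? Each ring nitrogen on the right is drawn with three single bonds and is neutral. A reaction energy is the difference between the separate, relaxed molecules of the two sides; electronic energies in the gas phase are used throughout; the geometries come from B3LYP-D3(BJ)/def2-SVP and stay the same at both levels. This step's reaction energy is -70.5 kcal/mol at B3LYP-D3(BJ)/def2-SVP and -58.3 kcal/mol at B3LYP-D3(BJ)/def2-TZVP, a shift of +12.2 kcal/mol. Over 413 counted steps of this class, the same change of level shifts the reaction energy by +9.5 kcal/mol in the median, by +7.8 kcal/mol to +11.4 kcal/mol in eight of ten; among those counted, this step lies over that span. As to a further step of the class, the class's rule gives that step's reaction energy at B3LYP-D3(BJ)/def2-TZVP as the one at B3LYP-D3(BJ)/def2-SVP plus 9.5 kcal/mol, with a margin of 1.9 kcal/mol, as far as that span reaches from the median; what the margin covers is the shift's spread among the counted steps, not the error of either level. Applied to this step, the rule turns -70.5 kcal/mol into -61.0 kcal/mol (plus 9.5 kcal/mol), where B3LYP-D3(BJ)/def2-TZVP gives -58.3 kcal/mol, 2.7 kcal/mol away, outside the margin.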